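`C[C:8](=[CH2:7])[C:1](C)=[O:4].C1C[CH:5]=[CH:3]O1>>C[C:8]1=[C:1](C)[O:4][C@H:5]2CCO[C@H:3]2[CH2:7]1`

`C[C:8](=[CH2:7])[CH:1]=[O:4].C1C[CH:5]=[CH:3]O1>>C[C:8]1=[CH:1][O:4][C@@H:5]2CCO[C@@H:3]2[CH2:7]1`

The pair shown is made of two reactions of a single class: each time, from left to right as drawn, a hetero-Diels-Alder reaction of a heterodiene with an alkene.

The single change between the two structures is the group on C8: the acetyl member carries an acetyl group there, the formyl member a formyl group. Each of these groups holds C1 and O4, and they differ at C1, which bears a methyl group in the acetyl member and a hydrogen in the formyl member. On the left-hand side of each reaction stand two molecules: the open-chain one, with double bonds C7-C8 and C1-O4, and the five-membered ring with one oxygen, whose double bond is C3-C5, with C3 attached to the ring oxygen. On the right-hand side stands one molecule with two fused rings. In both members C7-C3 forms and O4-C5 forms, and these two new bonds close a six-membered ring of C7, C8, C1, O4, C5 and C3, which shares C3-C5 with the five-membered ring. C7-C8 drops to a single bond, C1-O4 drops to a single bond, C3-C5 drops to a single bond, and C8-C1 rises to a double bond. On each side the methyl group or the hydrogen sits directly on C1, an atom whose bonds change.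

The reaction energies compared come from the single level B3LYP-D3(BJ)/def2-SVP, for the gas phase; reactants and products keep the structures optimised at B3LYP-D3(BJ)/def2-SVP, where their harmonic frequencies are computed as well; reaction energies are ranked with their signs, the more negative being the lower, and not ranked at 1.0 kcal/mol or less apart; a reaction energy is, for both members, the difference between the separate, relaxed molecules of the two sides, left-hand side subtracted from right-hand side; in the zero-point-corrected energy each molecule's electronic energy is raised by the zero-point energy of its harmonic vibrations. The acetyl member has a reaction energy of -27.8 kcal/mol in electronic energy, the formyl member one of -29.1 kcal/mol; the formyl member's reaction energy is the lower of the two, by 1.3 kcal/mol. In the zero-point-corrected energy the acetyl member shows a reaction energy of -23.1 kcal/mol, the formyl member one of -24.0 kcal/mol; neither is named as the lower, since 0.9 kcal/mol is too close to call. The formyl member's reaction energy less the acetyl member's equals the energy of an exchange on paper, in which the formyl member's reaction runs forwards and the acetyl member's backwards. As the kind of energy changes, the acetyl member's reaction energy shifts by +4.7 kcal/mol, the formyl member's by +5.1 kcal/mol; the difference reads -1.3 kcal/mol in electronic energy and -0.9 kcal/mol in the zero-point-corrected energy and so changes by 0.4 kcal/mol. The count for this class covers 112 pairs built from 141 reactions: a pair's difference changes by a median of 0.2 kcal/mol, against 5.4 kcal/mol for a reaction energy alone, both as sizes; in eight pairs out of ten the change is 0.4 kcal/mol or less; ranking is possible in electronic energy for 76 pairs: in the zero-point-corrected energy the ranking comes out the same in 67, opposite in none, too close to call in 9; this pair is one of the pairs counted for the class. Looking ahead to the next pair of this class, carry the difference in electronic energy over unchanged; eight times out of ten the difference in the zero-point-corrected energy lies within 0.4 kcal/mol of that; in 67 of the 76 ranked pairs the lower member stays the same; one reaction energy alone shifts by 5.4 kcal/mol in the median, at least double the 0.2 kcal/mol of a difference; agreement between the two settings is counted; the accuracy of the harmonic treatment is a separate matter. This pair: a change of 0.4 kcal/mol in the difference, within the 0.4 kcal/mol that covers eight pairs in ten; the formyl member lies lower in electronic energy, while in the zero-point-corrected energy no lower member can be named.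

How often such an estimate holds was counted on some computed cases of the class; for further cases it may hold less often.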